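Look at the two structures with me, and start where the forecaster started. The reactant is `C/[C:3](=[N:8]\O)[CH2:1][C:9]#N` and the product is `C[C:3]([N:8](O)[C:9]#N)=[CH2:1]`. On seeing them, the forecaster thought of a cyano group walking across a three-atom frame. You can read the frame off the drawing yourself. C9 is the carbon of the cyano group. It sits on the methylene carbon C1, C1 is joined to C3, and C3 carries the oxime nitrogen N8 through a double bond. In the product C9 sits on N8. So C1-C9 breaks and N8-C9 forms. In the same step C1-C3 rises to a double bond and C3-N8 drops to a single bond. The hydroxyl group stays on N8 and the methyl group stays on C3.

What did the forecaster make of the saddle point? The forecaster pictured the migrating carbon partly bonded to both ends of the frame at once. It reasoned that a shift of this kind is electronically unfavourable unless the migrating group can lend its own pi system. The forecaster thought that the cyano group does so only weakly, so the climb should lie above that of an ordinary pericyclic process. And the position of the saddle point? The forecaster judged the reactant to be the more stable isomer, and it reasoned that the transition state should therefore look like the product. The new bond to nitrogen was expected to be fairly short by then, while the old bond to carbon was expected to be well stretched. The guessed transition state would thus be a late one.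

Now to the calculation, geometry before energy. The reacting atoms C1, C3, N8 and C9 form a ring of four atoms at the transition state, and the path runs in one stage. How long is the new bond there? The optimised saddle point has an N8-C9 distance of 1.47 Å at the transition state, and the same bond ends at an N8-C9 distance of 1.34 Å at the product end of the path. On that length, the blind forecast of 1.95 Å for N8-C9 at the transition state came out 0.48 Å too long. And the bond that is given up? It starts from a C1-C9 distance of 1.46 Å at the reactant end of the path and stands at a C1-C9 distance of 1.93 Å at the transition state. The forecast of 2.15 Å for C1-C9 came out 0.22 Å too long.

Which motion carries the molecule over the top? The saddle point shows a single imaginary frequency of 582i cm-1. Within that mode, of the stretching of the two forming and breaking bonds in the imaginary mode, C1-C9 makes up 88%, and of the stretching of the two forming and breaking bonds in the imaginary mode, N8-C9 makes up 12%.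

You will want bond orders next, and one convention goes with them: charges are IAO charges and bond orders are Wiberg bond orders in the IAO basis, at B3LYP-D3(BJ)/def2-SVP. At the migrating carbon the calculation finds an N8-C9 bond order of 0.89 at the transition state and a C1-C9 bond order of 0.49. Along the frame there is a C1-C3 bond order of 1.22 beside a C3-N8 bond order of 1.44. How far along is each of the two bonds at C9? N8-C9 stands at 76% of its change in bond order, and C1-C9 stands at 54% of its change in bond order. For the pair, the two forming and breaking bonds have made 65% of their change in bond order on average. As to where the saddle point lies on the path, the blind forecast that the transition state would be late holds: this is a late transition state.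

That leaves the energy. A word on conventions before any value: unless something else is named, an energy here is an electronic energy at ωB97M-V/def2-TZVP on geometries from B3LYP-D3(BJ)/def2-SVP in the gas phase, and a barrier is counted from the minimum at the reactant end of the path. Between the two ends of the path the computed difference is a reaction energy of 24.1 kcal/mol in electronic energy between the minima at the two ends of the path at ωB97M-V/def2-TZVP//B3LYP-D3(BJ)/def2-SVP in the gas phase. How high is the climb itself? For this shift the calculation gives a barrier in electronic energy above the minimum at the reactant end of the path at ωB97M-V/def2-TZVP//B3LYP-D3(BJ)/def2-SVP in the gas phase that comes to 73.5 kcal/mol. For the height, the blind forecast of 48.0 kcal/mol for the barrier in electronic energy above the minimum at the reactant end of the path at ωB97M-V/def2-TZVP//B3LYP-D3(BJ)/def2-SVP in the gas phase came out 25.5 kcal/mol too low.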